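Read as drawn, the reactant `N[C@H:6]([CH:2]=O)[C@@H:9](O)[CH2:4]O` is a chain of four carbon atoms that runs C2, C6, C9, C4. C2 is the carbon of the aldehyde group, C6 bears the amino group, C9 bears a hydroxyl group, and C4 is a methylene carbon with a hydroxyl group of its own. The two products divide this chain in an unusual way. The inner pair stays joined and leaves as `N/[CH:6]=[CH:9]\O`, with the amino group on C6 and the hydroxyl group on C9 at the two ends of a double bond. The outer pair, which has no bond between its atoms in the reactant, leaves as `O=[CH:2][CH2:4]O`.

From this the bond changes can be listed. C6-C2 breaks and C9-C4 breaks, C4-C2 forms, and C9-C6 rises to a double bond. All four changes lie among the same four carbon atoms, and at the saddle point these reacting atoms form a ring of four atoms. The geometries of the saddle point and of the minima on both sides were optimised at B3LYP-D3(BJ)/def2-SVP; every other level enters as a single point on those geometries.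

Two questions are then open. How high is the barrier of a step that exchanges two carbon-carbon bonds in a four-membered arrangement? And by how much does that number move when the level is changed while the geometries are kept? A convention is needed for what comes next: unless something else is named, an energy here is an electronic energy at B3LYP-D3(BJ)/def2-SVP in the gas phase, and a barrier is counted from the minimum at the reactant end of the path.

The shifts are taken up ahead of the barriers, beginning with the dispersion term, for which the calculation gives a plain statement: at B3LYP-D3(BJ)/def2-SVP, in electronic energy, the D3(BJ) dispersion term moves the barrier, counted from the minimum at the reactant end of the path, by 0.2 kcal/mol, which counts as about the same. Next comes the step to another level with the triple-zeta basis set, where in electronic energy in the gas phase, the change from B3LYP-D3(BJ)/def2-SVP to M06-2X/def2-TZVP//B3LYP-D3(BJ)/def2-SVP raises the barrier, counted from the minimum at the reactant end of the path, by 5.6 kcal/mol. For the remaining level, in electronic energy in the gas phase, the change from B3LYP-D3(BJ)/def2-SVP to ωB97M-V/def2-TZVP//B3LYP-D3(BJ)/def2-SVP raises the barrier, counted from the minimum at the reactant end of the path, by 5.0 kcal/mol. These statements concern this one saddle point and these levels only.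

The barriers themselves come out of the calculation as one series: with the saddle point and the minima on both sides kept as optimised at B3LYP-D3(BJ)/def2-SVP, the barrier in electronic energy above the minimum at the reactant end of the path in the gas phase comes to 61.5 kcal/mol at B3LYP-D3(BJ)/def2-SVP, 61.7 kcal/mol at B3LYP/def2-SVP, 67.1 kcal/mol at M06-2X/def2-TZVP and 66.5 kcal/mol at ωB97M-V/def2-TZVP.

The reaction energies run through the levels in the same sequence. The calculation gives a reaction energy of 6.1 kcal/mol in electronic energy between the minima at the two ends of the path at B3LYP-D3(BJ)/def2-SVP in the gas phase. Next comes a reaction energy of 3.9 kcal/mol in electronic energy between the minima at the two ends of the path at B3LYP/def2-SVP//B3LYP-D3(BJ)/def2-SVP in the gas phase. Then the calculation gives a reaction energy of 11.3 kcal/mol in electronic energy between the minima at the two ends of the path at M06-2X/def2-TZVP//B3LYP-D3(BJ)/def2-SVP in the gas phase. The series closes with a reaction energy of 11.6 kcal/mol in electronic energy between the minima at the two ends of the path at ωB97M-V/def2-TZVP//B3LYP-D3(BJ)/def2-SVP in the gas phase.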